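The forecaster thought first of a transfer of two groups inside a ring of six reacting atoms. The forecaster reasoned that the hydrogen should be the easier of the two to hand over, since it has no directional lobes to turn. The methyl group was expected to be the costly part, because the forecaster pictured its bonding orbital bridging two carbon centres as a partly anionic or radical-like unit. The forecaster judged that the electrophilic carbon of the isocyanate would help, but it reasoned that the methyl shift would keep the barrier high. For the hydrogen the forecaster mistakenly assumed two nitrogen atoms of similar basicity (an imine nitrogen is far more basic than an isocyanate nitrogen), so that both of its distances at the transition state should be equal. The forecaster concluded that bond breaking and bond forming would be about equally advanced, and it thought the transition state would therefore be central.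

The structures themselves are read as follows. The reactants are the imine `C[C:3](=[NH:6])[CH3:8]` and the isocyanate `O=[C:9]=[NH:1]`; the products are the nitrile `C[C:3]#[N:6]` and the amide `O=[C:9]([NH2:1])[CH3:8]`. In the imine, C3 carries the methyl carbon C8 and is doubly bonded to N6, which carries H6. In the isocyanate, C9 is doubly bonded to N1 and to an oxygen atom. Set beside the products, four bonds form or break as drawn: C8-C9 forms, N1-H6 forms, C8-C3 breaks and H6-N6 breaks. The six atoms C3, C8, C9, N1, H6 and N6 make up the ring at the saddle point.

The energies are electronic energies at B3LYP-D3/TZVP in the gas phase, each side as the set optimised it, each molecule on its own: the energies and the saddle point come from the RGD1 data set, which assigned the saddle point to this reaction with a trained classifier and reports no path followed from it at a DFT level. Ours are the bond orders (Wiberg, IAO basis) and the IAO charges, at B3LYP-D3(BJ)/def2-SVP on the set's geometries.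

The geometry of the saddle point comes next, and the calculation gives lengths of 2.06 Å for C8-C9 and 1.41 Å for N1-H6 and 2.11 Å for C8-C3 and 1.17 Å for H6-N6 at the transition state. The two bonds to the methyl carbon are described by a C8-C9 bond order of 0.42 and a C8-C3 bond order of 0.42. For the two bonds to hydrogen the calculation gives an N1-H6 bond order of 0.33 and an H6-N6 bond order of 0.56. The two carbon-nitrogen bonds of the ring show a C3-N6 bond order of 2.36 and a C9-N1 bond order of 1.58. The charge on the migrating carbon is the next question, and the calculation finds C8 with a charge of -0.56 e, between C3 with a charge of 0.23 e and C9 with a charge of 0.48 e. On how far the breaking bonds have come: C8-C3 stands at 58% of its change in bond order, and H6-N6 stands at 39% of its change in bond order. On the ring as a whole: on average the four forming and breaking bonds stand at 44% of their change in bond order.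

With the geometry in place, the height of the saddle point can be asked for. The calculation gives a barrier of 73.3 kcal/mol above the separate reactants. For the step as a whole it gives a reaction energy of -9.9 kcal/mol. The way back has an 83.2 kcal/mol reverse barrier above the separate products.

The verdicts are taken item by item. On the barrier: the blind forecast of 52.0 kcal/mol for the barrier lies 21.3 kcal/mol under the calculated value. On the forming bond to hydrogen: the blind forecast of 1.30 Å for N1-H6 at the transition state is 0.11 Å shorter than the calculated value and counts as a hit. On the breaking bond to hydrogen: the forecast of 1.30 Å for H6-N6 is 0.13 Å longer than the calculated value and counts as a hit. On the position of the saddle point: the blind forecast that the transition state would be central holds: the saddle point is central.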